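`N#C[C:3](C#N)=[CH:6][CH2:9][N:8]=[N+:2]=[N-:5]`

Both reactions keep the same three carbons, C3, C6 and C9, and the same three nitrogens, N8, N2 and N5. In each, the azide chain is bound through N8 to C9 at the start and through N5 to C3 at the end. The cyano member, drawn with its labels, runs `N#C[C:3](C#N)=[CH:6][CH2:9][N:8]=[N+:2]=[N-:5]>>N#C[C:3](C#N)([CH:6]=[CH2:9])[N:5]=[N+:2]=[N-:8]`. N5-C3 forms and N8-C9 breaks in the same step; C6-C3 drops to a single bond and C9-C6 rises to a double bond.

What differs is the pair of groups on C3: two cyano groups in `N#C[C:3](C#N)=[CH:6][CH2:9][N:8]=[N+:2]=[N-:5]`, two isopropyl groups in `CC(C)[C:3](=[CH:6][CH2:9][N:8]=[N+:2]=[N-:5])C(C)C`. C3 gains a bond in this step, and both groups of each pair sit directly on that atom.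

Three things have to be known before anything can be said about this swap. Does the barrier move with it? Do both bonds at the saddle point answer to it, or only the one at C3? And where does each step end?

Energies enter now: the level is ωB97M-V/def2-TZVP//B3LYP-D3(BJ)/def2-SVP in the gas phase and the energies are given in electronic energy, unless something else is named; a barrier is counted from the reactant at its lowest located minimum. From the cyano member to the isopropyl member the barrier in electronic energy above the reactant at its lowest located minimum at ωB97M-V/def2-TZVP//B3LYP-D3(BJ)/def2-SVP in the gas phase goes down by 9.6 kcal/mol, from 35.2 kcal/mol to 25.6 kcal/mol.

Two numbers for the top of a path leave the top itself unseen. What has to be looked at next is the pair of saddle points, and the bond orders are of Wiberg's kind, in the IAO basis and the charges are IAO charges, at B3LYP-D3(BJ)/def2-SVP.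

The groups stand on C3. The bond to ask about to begin with is N5-C3: how long is it in each member? N5-C3 at the transition state of the isopropyl member, 2.20 Å, is longer than that bond at the transition state of the cyano member, 2.08 Å. What of N8-C9, at the other end of the chain? N8-C9 at the transition state of the cyano member, 2.29 Å, is longer than that bond at the transition state of the isopropyl member, 2.19 Å.

Each member must also be read on its own, one bond against the other. N8-C9 at the transition state of the cyano member, 2.29 Å, is longer than N5-C3, 2.08 Å. N5-C3 at the transition state of the isopropyl member, 2.20 Å, and N8-C9, 2.19 Å, are about the same. Progress along a bond is a separate question from its length. At the transition state of the isopropyl member, N5-C3 is less advanced than N8-C9. Where along the path does each saddle point stand? The transition state is central in both members.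

Where does each step end? The reaction energy in electronic energy between the separate, relaxed molecules of the two sides at ωB97M-V/def2-TZVP//B3LYP-D3(BJ)/def2-SVP in the gas phase for the isopropyl member, 0.0 kcal/mol, is lower than that for the cyano member, 11.2 kcal/mol. And the barriers at the level of the geometry? The barrier in electronic energy above the reactant at its lowest located minimum at B3LYP-D3(BJ)/def2-SVP in the gas phase for the cyano member, 32.3 kcal/mol, is higher than that for the isopropyl member, 23.3 kcal/mol.

The atoms themselves remain. What charge does C3, the atom carrying the groups, hold at each saddle point? The charge on C3 at the transition state of the isopropyl member, 0.13 e, is more positive than that at the transition state of the cyano member, 0.03 e. And C9, the atom that N8 departs from? The charge on C9 at the transition state of the cyano member, -0.18 e, and that at the transition state of the isopropyl member, -0.19 e, are about the same. What sits on N5, the atom arriving at C3? The charge on N5 at the transition state of the cyano member, -0.27 e, is more positive than that at the transition state of the isopropyl member, -0.34 e. And on N8? The charge on N8 at the transition state of the cyano member, -0.23 e, is more positive than that at the transition state of the isopropyl member, -0.31 e.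

Does the charge on N8 go along with the barrier in this pair?

In this pair the lower barrier in electronic energy above the reactant at its lowest located minimum at ωB97M-V/def2-TZVP//B3LYP-D3(BJ)/def2-SVP in the gas phase goes with the more negative charge on N8 at the transition state.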